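The question is what the step `N#Cc1cccc(/[C:8]([CH:9]=[CH2:1])=[CH:4]/[CH:7]=[C:3]=O)c1>>N#Cc1cccc([C:8]2=[CH:9][CH2:1][C:3](=O)[CH:7]=[CH:4]2)c1` does to its bonds and what size the shift in its computed barrier has. C3, one of the two carbons that meet, is the central carbon of the ketene group and carries the oxygen and C7; C1, the other, is the methylene end of the vinyl group. As drawn, from left to right, this step is a six-electron ring closure of a dienylketene to a cyclohexa-2,4-dienone. The reactant, `[CH2:1]=[CH:9]/[C:8](=[CH:4]\[CH:7]=[C:3]=O)c1cccc(C#N)c1`, is an open chain of six carbons running C1, C9, C8, C4, C7, C3. C8 bears the phenyl ring, whose cyano group stands meta to C8, and C8 itself carries no hydrogen; C9, C4 and C7 carry one hydrogen each. Apart from the oxygen on C3 and the phenyl ring on C8, only hydrogens sit on the six chain carbons. The product, `N#Cc1cccc([C:8]2=[CH:9][CH2:1][C:3](=O)[CH:7]=[CH:4]2)c1`, is a six-membered carbocycle with a ketone at C3. C3-C1 forms as the one new sigma bond and closes that ring. C9-C1 drops to a single bond, and C1 becomes a ring methylene between C9 and the carbonyl carbon C3. C8-C9 rises to a double bond. C4-C8 drops to a single bond. C7-C4 rises to a double bond. C3-C7 drops to a single bond. Nothing was optimised in a solvent model: the gas-phase geometries are kept, and the energy in such a model is computed on them as they are; as its zero a barrier has the minimum at the reactant end of the path; one level serves throughout, B3LYP-D3(BJ)/def2-SVP, and the energies are electronic. This step's barrier is 7.0 kcal/mol in the gas phase and 6.4 kcal/mol in a conductor-like polarizable continuum model of acetonitrile; the shift with the change of medium is -0.6 kcal/mol. Across the 67 steps counted in this class, the shifts centre on a median of -0.4 kcal/mol, with eight of ten inside -0.5 kcal/mol to -0.1 kcal/mol; this step, itself counted, lies below that span. When a further step of the class is taken up, the barrier in the conductor-like model of acetonitrile is estimated as the one in the gas phase less 0.4 kcal/mol; that estimate has a margin of 0.3 kcal/mol, the span's greatest distance from the median; the margin is on the shift alone, not on how true the continuum model is; more than half of the median shift is margin here (0.3 kcal/mol of 0.4 kcal/mol): the direction carries to a further step, the size much less so. Carried out on this step, the rule gives 7.0 kcal/mol less 0.4 kcal/mol, that is 6.6 kcal/mol; computed in the conductor-like model of acetonitrile, the barrier is 6.4 kcal/mol; the two lie 0.2 kcal/mol apart, inside the margin; had nothing been taken off, 0.6 kcal/mol would lie between the two; a step past the span's end nearer the median may still be inside the margin, which goes by the longer side.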